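`C[C:2]1=[C:6](C)[C@H:9](c2ccco2)[C:5]1=O`

Methyl groups sit on C2 and C6, a furyl group and one hydrogen sit on C9, and an oxygen is doubly bonded to C5 in the drawn reaction `C[C:2]1=[C:6](C)[C@H:9](c2ccco2)[C:5]1=O>>C[C:2](/[C:6](C)=[CH:9]\c1ccco1)=[C:5]=O`. The step drawn here, read from left to right, is an electrocyclic ring opening of a cyclobutenone to a vinylketene. The reactant `C[C:2]1=[C:6](C)[C@H:9](c2ccco2)[C:5]1=O` has a four-membered carbon ring made up of C2, C6, C9 and C5, with a double bond between C2 and C6 and a ketone carbonyl at C5. C9 is a stereocentre of this ring, bonded to C5 and C6 as well as to its furyl group and hydrogen. The product `C[C:2](=[C:5]=O)/[C:6](C)=[CH:9]\c1ccco1` is open-chain at these four carbons, and its four-membered ring is gone. Its C5 is the central carbon of a ketene, doubly bonded to both C2 and oxygen. Its C9 is an alkene carbon and a stereocentre no longer. The drawing has one bond that breaks, C5-C9, and no bond forms between atoms that were previously unconnected. C5-C2 rises to a double bond. C6-C9 rises to a double bond. C2-C6 drops to a single bond, and it links the methyl-bearing ketene carbon C2 to the methyl-bearing alkene carbon C6. The comparison is of electronic energies in the gas phase; by reaction energy is meant the difference between the minima at the two ends of the path; the geometries come from B3LYP-D3(BJ)/def2-SVP and stay the same at both levels. At M06-2X/def2-TZVP this step's reaction energy is 2.5 kcal/mol; at ωB97M-V/def2-TZVP it is 6.1 kcal/mol, a shift of +3.6 kcal/mol. For this class (127 counted steps), the same change of level shifts the reaction energy by +2.6 kcal/mol in the median, by +2.1 kcal/mol to +3.4 kcal/mol in eight of ten; among those counted, this step lies over that span. For a further step in this class, its reaction energy at M06-2X/def2-TZVP plus 2.6 kcal/mol stands for the one at ωB97M-V/def2-TZVP, with a margin of 0.8 kcal/mol, as far as that span reaches from the median; such a margin covers the move from one level to the other and says nothing of the error left at the second. On this step: 2.5 kcal/mol plus 2.6 kcal/mol gives 5.1 kcal/mol; the calculation at ωB97M-V/def2-TZVP has 6.1 kcal/mol, 1.0 kcal/mol away, outside the margin.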